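Which atoms form the ring in which the bonds change? The labels of the reaction mark them: `C[N:9]=[N+:1]=[N-:2].COC[C:8](C(=O)OC)=[CH2:6]>>COC[C@@:8]1(C(=O)OC)[N:9](C)[N:1]=[N:2][CH2:6]1`.

As drawn, from left to right, this step is a 1,3-dipolar cycloaddition of an azide to an alkene.

Where does that ring run? It passes through N9, N1 and N2 of the azide and through C6 and C8 of the alkene.

What are the two molecules on the left? `C[N:9]=[N+:1]=[N-:2]` is methyl azide, a chain of three nitrogen atoms: N9 bears the methyl group, N1 carries the formal positive charge and N2 the formal negative charge. `[CH2:6]=[C:8](COC)C(=O)OC` is the alkene, with its double bond between C8 and C6. C6 is a methylene end, and C8 bears a methyl ester group and a methoxymethyl group.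

What stands on the right? There is one molecule, `COC[C@:8]1(C(=O)OC)[CH2:6][N:2]=[N:1][N:9]1C`, with a five-membered ring and no formal charge. C8 is now a stereocentre, drawn as one of its two mirror forms.

Which bonds are new? Two bonds form, N9-C8 and N2-C6.

Which bonds are gone? No bond breaks. C8-C6 drops to a single bond, and N9-N1 drops to a single bond.

For both reaction energies the reactant side's energy is taken off the product side's: a difference between the separate, relaxed molecules of the two sides; the level is B3LYP-D3(BJ)/def2-SVP in the gas phase, for geometries and harmonic frequencies too; throughout this class two molecules become one.

The electronic reaction energy of this step, -27.0 kcal/mol, becomes -23.1 kcal/mol with zero-point energy: the correction amounts to +3.9 kcal/mol.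

Every vibration keeps some energy even at absolute zero, its zero-point energy; two molecules end as one, so free motion has turned into further vibrations, and the product side holds more zero-point energy.

Whatever the class, over 22,029 computed steps in which two molecules become one, the largest with 28 non-hydrogen atoms, the corrections have their median at +4.5 kcal/mol; +3.4 kcal/mol to +5.6 kcal/mol holds four in five; a step of an unknown class can go by this: add 4.5 kcal/mol to its electronic reaction energy, give or take 1.1 kcal/mol. That margin comes from the classes counted, most of them cycloadditions, and holds less often outside them.

Narrowed to this class (636 counted steps) the median correction is +4.0 kcal/mol and four in five fall between +3.6 kcal/mol and +4.5 kcal/mol; this step's own correction lies inside that range.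

To estimate the reaction energy with zero-point energy of a further step of this class, add 4.0 kcal/mol to its electronic reaction energy and allow 0.5 kcal/mol, as far as that range reaches from the median; neither margin says how accurate a reaction energy is at this level: each measures the spread of the correction.

On this step the coarser rule gives -22.5 kcal/mol against -23.1 kcal/mol computed: 0.6 kcal/mol apart, inside the coarser rule's margin of 1.1 kcal/mol.

By the class's rule the estimate is -27.0 kcal/mol plus 4.0 kcal/mol, or -23.0 kcal/mol: a gap of 0.1 kcal/mol to the computed -23.1 kcal/mol, inside that rule's margin of 0.5 kcal/mol; of the two the class's rule lands nearer.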